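What did the forecaster have in front of it? The drawn structures, the list of bonds that change, the method and the medium. What it lacked was any computed energy or length. I start from the same place.

The step as drawn is `N[C:9](=O)[CH2:8][NH:4]N.[NH:7]=[CH2:2]>>N[C:9](=O)[N:4](N)[CH2:8][CH2:2][NH2:7]`. I name the two molecules: partner A is `N[NH:4][CH2:8][C:9](N)=O`, which bears N4, H4, C8 and C9, and partner B is `[CH2:2]=[NH:7]`, which bears C2 and N7. Now I read off the changes. C8-C2 forms. N4-C9 forms. N7-H4 forms. C8-C9 breaks. N4-H4 breaks. The carbamoyl group moves from the methylene carbon to the hydrazine nitrogen next to it. The hydrogen goes from one nitrogen to the other. The reacting atoms form a ring of six at the saddle point. That is a lot of traffic for a single step.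

How did the forecaster get from this to numbers? The forecaster reasoned that the carbon-carbon single bond would be the hardest of the changing bonds to stretch. It reasoned that letting go of C9 while C2 is not yet bound would leave C8 carbanion-like, with only weak help expected from the neighbouring nitrogen lone pair. The forecaster thought the carbonyl of the migrating group could take up some electron density. The forecaster judged the imine to be a good acceptor for a nucleophilic carbon. It also argued that N7 would have to act as a base in the very arrangement in which C2 acts as an electrophile. From this the forecaster concluded that the barrier should be out of thermal reach. For the new carbon-carbon bond the forecaster expected only partial formation at the saddle point. The hydrogen was expected to sit roughly midway between the two nitrogens. With several bonds expected at intermediate extent, the forecaster pictured a central transition state.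

Now the calculation, one item at a time. I take geometry before energy. I begin with the new carbon-carbon contact, where the optimised saddle point has C8-C2 at 2.26 Å at the transition state. On that distance, the forecast of 2.10 Å for C8-C2 came out 0.16 Å too short. For scale, the same pair ends as C8-C2 at 1.54 Å at the product end of the path.

Next the hydrogen. It starts with N4-H4 at 1.02 Å at the reactant end of the path. At the top of the path I find N4-H4 at 1.64 Å at the transition state and N7-H4 at 1.09 Å. The forecast of 1.30 Å for N4-H4 came out 0.34 Å too short.

The carbamoyl shift remains. The saddle point shows C8-C9 at 1.74 Å and N4-C9 at 1.83 Å. The mode that carries the system over the top has a single imaginary frequency of 886i cm-1. Within it, N4-H4 makes up 36% of the stretching of the several forming and breaking bonds in the imaginary mode, and C8-C2 makes up 29% of the stretching of the several forming and breaking bonds in the imaginary mode.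

How far has each bond come? I need a convention here: by bond order is meant the Wiberg bond order in the IAO basis, by charge the IAO charge, at B3LYP-D3(BJ)/def2-SVP. For the hydrogen transfer, N4-H4 stands at 79% of its change in bond order at the transition state, and N7-H4 stands at 78% of its change in bond order. For the heavy atoms, C8-C2 stands at 37% of its change in bond order, N4-C9 stands at 37% of its change in bond order, and C8-C9 stands at 42% of its change in bond order. As for sequence, along the path C8-C2 lags behind N4-H4, and along the path N7-H4 changes before N4-C9. Over the whole set, the several forming and breaking bonds have made 54% of their change in bond order on average at the transition state. Where the saddle point lies: the blind forecast that the transition state would be central holds: this is a central transition state.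

Energy comes now. One more convention: unless something else is named, an energy here is an electronic energy at ωB97M-V/def2-TZVP on geometries from B3LYP-D3(BJ)/def2-SVP in the gas phase, and a barrier is counted from the complex of the two partners. What does bending the partners into shape cost? I ask of each molecule in turn, and the electronic distortion energy of partner A at B3LYP-D3(BJ)/def2-SVP in the gas phase, 112.7 kcal/mol, is larger than that of partner B, 11.0 kcal/mol. Against this cost stands an electronic interaction energy of -54.7 kcal/mol between the two distorted partners at the transition state at B3LYP-D3(BJ)/def2-SVP in the gas phase. The ends of the path are separated by a reaction energy in electronic energy between the minima at the two ends of the path at ωB97M-V/def2-TZVP//B3LYP-D3(BJ)/def2-SVP in the gas phase that comes to -29.2 kcal/mol. How high is the climb? The computed answer is an 86.8 kcal/mol barrier in electronic energy above the complex of the two partners at ωB97M-V/def2-TZVP//B3LYP-D3(BJ)/def2-SVP in the gas phase. Set against that figure, the blind forecast of 58.0 kcal/mol for the barrier in electronic energy above the complex of the two partners at ωB97M-V/def2-TZVP//B3LYP-D3(BJ)/def2-SVP in the gas phase came out 28.8 kcal/mol too low.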